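Which way round does the three-nitrogen chain add across the alkene, and how high is the barrier for each orientation?

Let us begin with what both ways share. The starting structures are the same, `C/[N:3]=[N+:5](\C)[N-:8]C(=O)C(F)(F)F` and `C[C:7](C)=[CH2:9]`. Walk along the nitrogen chain: N3 carries a methyl group and a double bond to N5, N5 carries a methyl group and the formal positive charge, and N8 carries the formal negative charge and the trifluoroacetyl group. In the alkene, C7 bears two methyl groups and C9 is a methylene end. The two chain ends, N3 and N8, each bond to one carbon of the alkene, and a five-membered ring closes. On either way N3-N5 drops to a single bond, and C7-C9 drops to a single bond as well.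

What differs is the pairing. On path 1, N3-C9 forms and N8-C7 forms, as in `C/[N:3]=[N+:5](\C)[N-:8]C(=O)C(F)(F)F.C[C:7](C)=[CH2:9]>>C[N:3]1[N:5](C)[N:8](C(=O)C(F)(F)F)[C:7](C)(C)[CH2:9]1`. On path 2, N3-C7 forms and N8-C9 forms, as in `C/[N:3]=[N+:5](\C)[N-:8]C(=O)C(F)(F)F.C[C:7](C)=[CH2:9]>>C[N:3]1[N:5](C)[N:8](C(=O)C(F)(F)F)[CH2:9][C:7]1(C)C`. Path 1 leads to `C[N:3]1[CH2:9][C:7](C)(C)[N:8](C(=O)C(F)(F)F)[N:5]1C`, where the carbon with the two methyl groups is bonded to the nitrogen with the trifluoroacetyl group. Path 2 leads to `C[N:5]1[N:8](C(=O)C(F)(F)F)[CH2:9][C:7](C)(C)[N:3]1C`, where that carbon is bonded to N3, the chain end with a methyl group.

Three questions are open. How long are the new bonds at each transition state? How high is each barrier? And where do the two transition states differ in their charges?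

Before we look at the saddle points, a word on terms: by bond order is meant the Wiberg bond order in the IAO basis, by charge the IAO charge, at B3LYP-D3(BJ)/def2-SVP. Start with path 1, where the reacting atoms form a ring of five atoms at the transition state. Looking at its two new bonds, N3-C9 at the transition state of path 1, 1.99 Å, is shorter than N8-C7, 2.35 Å. Turn then to path 2 and its pair of new bonds: N8-C9 at the transition state of path 2, 2.09 Å, is shorter than N3-C7, 2.17 Å. How far has each of these two come? N3-C7 and N8-C9 are about equally far along at the transition state of path 2. And for the place of each saddle point along its path, the transition state is early in both paths.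

Now to the heights of the two saddle points. Barriers are counted from the separated molecules; unless something else is named they are given in electronic energy, in the gas phase, at ωB97M-V/def2-TZVP//B3LYP-D3(BJ)/def2-SVP. Placing the two paths side by side, the barrier in electronic energy above the separated molecules at ωB97M-V/def2-TZVP//B3LYP-D3(BJ)/def2-SVP in the gas phase on path 2, 15.4 kcal/mol, and that on path 1, 14.7 kcal/mol, are about the same. Put as a gap, the barrier in electronic energy above the separated molecules at ωB97M-V/def2-TZVP//B3LYP-D3(BJ)/def2-SVP in the gas phase of path 1 and that of path 2 lie 0.7 kcal/mol apart, which counts as about the same. For the verdict between the two orientations, path 1 and path 2 lie too close to name a winner.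

Next come the charges, atom by atom around the forming ring. Starting at the chain end with the methyl group, the charge on N3 at the transition state of path 2, -0.18 e, and that at the transition state of path 1, -0.17 e, are about the same. At the chain end with the trifluoroacetyl group, the charge on N8 at the transition state of path 2, -0.22 e, is more positive than that at the transition state of path 1, -0.29 e. On the alkene carbons, path 1 shows a charge of -0.26 e on C9 at the transition state of path 1 and a charge of 0.09 e on C7. Path 2 shows a charge of -0.23 e on C9 at the transition state of path 2 and a charge of 0.04 e on C7.

What about the two products? The reaction energy in electronic energy between the separate, relaxed molecules of the two sides at ωB97M-V/def2-TZVP//B3LYP-D3(BJ)/def2-SVP in the gas phase on path 1, -47.1 kcal/mol, is lower than that on path 2, -45.0 kcal/mol. Finally, the barrier in electronic energy above the separated molecules at B3LYP-D3(BJ)/def2-SVP in the gas phase on path 2, 6.4 kcal/mol, and that on path 1, 7.0 kcal/mol, are about the same.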